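Which bonds change in `Fc1ccccc1NS(=O)(c1cc(C(=O)N(C[CH:9]=[CH2:6])c2c(C)c(F)cc(C(=O)N)[c:8]2)ccc1)=O>>NC(c1[c:8]2c(c(c(c1)F)C)N(C[C@@H:9]2[CH2:6])C(c1cc(ccc1)S(Nc1c(F)cccc1)(=O)=O)=O)=O`, how far apart are the reacting carbons at the transition state, and what is the barrier?

C8 is the radical carbon of the aryl ring, flanked by the ring carbon with the carboxamide group and the ring carbon with the amide nitrogen. That nitrogen also carries the allyl group, in which the internal carbon C9 is double-bonded to the terminal carbon C6. C9-C8 forms and C6-C9 becomes a single bond. In the product C6 carries the radical centre.

The drawing shows an attack of an aryl radical on an allyl group that makes a five-membered ring.

The forecaster reasoned that aryl radicals were among the most reactive carbon radicals. The forecaster judged that trading a pi bond for a stronger carbon-carbon sigma bond would make the step strongly exothermic. Such a step should have an early transition state. The forecaster expected the tether to impose the main cost, since the allyl group would have to rotate to bring the alkene over the radical orbital. The forecaster expected the forming bond to be long at the transition state, and it thought the ring constraint would pull that bond in somewhat.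

How far apart are the two carbons? The transition state shows C9-C8 at 2.31 Å in the transition state, and the product shows C9-C8 of length 1.53 Å at the path's end. The blind forecast of 2.32 Å for C9-C8 at the saddle lay 0.01 Å too long. The alkene carbons appear in the calculation with a C6-C9 length of 1.33 Å at the reactant end of the path, C6-C9 measuring 1.34 Å at the saddle point and C6-C9 measuring 1.48 Å at the end of the path.

Energies and geometries are those of OrbMol v2, which is a neural network potential.

For the energies, barriers start from the minimum on the reactant side, as gas-phase electronic energy.

This step has a barrier of 1.2 kcal/mol. On this height, the blind guess of 6.5 kcal/mol for the barrier turned out 5.3 kcal/mol too high. The closed ring comes with a reaction energy of -32.6 kcal/mol from start to end of the path. The path began from one initial conformer. The potential approximates ωB97M-V in def2-TZVPD.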